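`Nc1cnc[n:9][cH:6]1`

Two bonds carry this step: C6-H6 breaks and N9-H6 forms. The starting material is `Nc1cncnc1`, a six-membered ring with two nitrogens in it and an amino group on a ring carbon. With the reacting atoms marked it reads `Nc1cnc[n:9][cH:6]1`. C6 is a ring carbon that bears H6, and N9 is the ring nitrogen directly joined to C6. The hydrogen leaves its carbon and ends up on the neighbouring nitrogen. The product is `Nc1[c-:6][nH+:9]cnc1`, drawn with a formal positive charge on N9, which now holds the former H6, and a formal negative charge on C6. Nothing else in the drawing changes: the amino group and the second ring nitrogen stay as they are.

What does it cost to push a hydrogen from a ring carbon onto the atom next door? How does the charge-separated product stand in energy against the starting ring? And how far does the answer depend on the level chosen for the energy? The saddle point and the minima on both sides were optimised at B3LYP-D3(BJ)/def2-SVP, and every other level was applied as a single point on those structures. A word on bookkeeping comes before any energy: barriers are counted from the minimum at the reactant end of the path; unless something else is named they are given in electronic energy, in the gas phase, at B3LYP-D3(BJ)/def2-SVP.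

For the hydrogen shift the calculation finds a barrier in electronic energy above the minimum at the reactant end of the path at B3LYP-D3(BJ)/def2-SVP in the gas phase that comes to 84.7 kcal/mol. The product end of the path stands at a reaction energy in electronic energy between the minima at the two ends of the path at B3LYP-D3(BJ)/def2-SVP in the gas phase that comes to 37.8 kcal/mol.

Now the other levels, one name at a time. Leaving the dispersion term out of the energy yields a barrier in electronic energy above the minimum at the reactant end of the path at B3LYP/def2-SVP//B3LYP-D3(BJ)/def2-SVP in the gas phase that comes to 84.4 kcal/mol. Against the geometry's own level, in electronic energy in the gas phase, the change from B3LYP-D3(BJ)/def2-SVP to B3LYP/def2-SVP//B3LYP-D3(BJ)/def2-SVP moves the barrier, counted from the minimum at the reactant end of the path, by 0.3 kcal/mol, which counts as about the same. The reaction energy here is a reaction energy in electronic energy between the minima at the two ends of the path at B3LYP/def2-SVP//B3LYP-D3(BJ)/def2-SVP in the gas phase that comes to 37.7 kcal/mol.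

Next in line, the same structures show a barrier in electronic energy above the minimum at the reactant end of the path at M06-2X/def2-TZVP//B3LYP-D3(BJ)/def2-SVP in the gas phase that comes to 85.1 kcal/mol. As for the shift, in electronic energy in the gas phase, the change from B3LYP-D3(BJ)/def2-SVP to M06-2X/def2-TZVP//B3LYP-D3(BJ)/def2-SVP moves the barrier, counted from the minimum at the reactant end of the path, by 0.4 kcal/mol, which counts as about the same. With it goes a reaction energy in electronic energy between the minima at the two ends of the path at M06-2X/def2-TZVP//B3LYP-D3(BJ)/def2-SVP in the gas phase that comes to 37.8 kcal/mol.

The remaining level returns a barrier in electronic energy above the minimum at the reactant end of the path at ωB97M-V/def2-TZVP//B3LYP-D3(BJ)/def2-SVP in the gas phase that comes to 85.0 kcal/mol. Its companion is a reaction energy in electronic energy between the minima at the two ends of the path at ωB97M-V/def2-TZVP//B3LYP-D3(BJ)/def2-SVP in the gas phase that comes to 37.1 kcal/mol. For the barrier, in electronic energy in the gas phase, the change from B3LYP-D3(BJ)/def2-SVP to ωB97M-V/def2-TZVP//B3LYP-D3(BJ)/def2-SVP moves the barrier, counted from the minimum at the reactant end of the path, by 0.4 kcal/mol, which counts as about the same.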